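Two new bonds have to be made here, and the whole question is which atoms pair up. The azide `[N-:8]=[N+:4]=[N:6]c1cccc(C(F)(F)F)c1` offers a chain of three nitrogens, N6, N4 and N8, with N6 carrying the aryl ring and N8 at the free end. The alkyne `C[C:1]#[C:9]Br` offers C1, which carries the methyl group, and C9, which carries the bromine. Each new bond joins an end of the nitrogen chain to one alkyne carbon, and the middle nitrogen, N4, takes no new partner. Nothing is broken outright: N4-N8 and C1-C9 stay in place and end up inside the new ring.

That leaves two ways to connect the pieces. One way joins N6 to C1 and N8 to C9, and the bromo-bearing carbon lands on the terminal nitrogen: `FC(F)(F)c1cccc([N:6]=[N+:4]=[N-:8])c1.C[C:1]#[C:9]Br>>C[c:1]1[n:6](-c2cccc(C(F)(F)F)c2)[n:4][n:8][c:9]1Br`. The other way joins N6 to C9 and N8 to C1, and the bromo-bearing carbon lands on the substituted nitrogen: `FC(F)(F)c1cccc([N:6]=[N+:4]=[N-:8])c1.C[C:1]#[C:9]Br>>C[c:1]1[n:8][n:4][n:6](-c2cccc(C(F)(F)F)c2)[c:9]1Br`. Both routes give a five-membered ring of three nitrogens and two carbons with the aryl group on a ring nitrogen. The products `Cc1c(Br)nnn1-c1cccc(C(F)(F)F)c1` and `Cc1nnn(-c2cccc(C(F)(F)F)c2)c1Br` differ in where the methyl group and the bromine sit, and on a drawing the two are easy to confuse. As someone who has to make one of them, I want answers to three questions. Do the two new bonds grow evenly on each route? How high is each barrier? Can one route be named over the other?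

Start with the route that joins N6 to C1, and go to its transition state. N8-C9 at the transition state of the bromo-bearing carbon at terminal nitrogen path, 2.14 Å, is shorter than N6-C1, 2.30 Å. Does that gap in distance mean that one bond has made real headway over the other? To judge progress along a bond, note that the bond orders are of Wiberg's kind, in the IAO basis, at B3LYP-D3(BJ)/def2-SVP. On that measure, N8-C9 and N6-C1 are about equally far along at the transition state of the bromo-bearing carbon at terminal nitrogen path.

Now the route that joins N6 to C9. N6-C9 at the transition state of the bromo-bearing carbon at substituted nitrogen path, 2.26 Å, is longer than N8-C1, 2.15 Å. Does the progress look any different on this route? At the transition state of the bromo-bearing carbon at substituted nitrogen path, N8-C1 and N6-C9 are about equally far along.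

Next comes the energy, and here a convention is needed. What follows is electronic energy at ωB97M-V/def2-TZVP on geometries from B3LYP-D3(BJ)/def2-SVP in the gas phase wherever nothing else is named, with each barrier counted from the separated molecules. Both routes start from the same two molecules. Side by side, the barrier in electronic energy above the separated molecules at ωB97M-V/def2-TZVP//B3LYP-D3(BJ)/def2-SVP in the gas phase on the bromo-bearing carbon at terminal nitrogen path, 21.2 kcal/mol, and that on the bromo-bearing carbon at substituted nitrogen path, 21.3 kcal/mol, are about the same. How wide is the gap between them? In the calculation, the barrier in electronic energy above the separated molecules at ωB97M-V/def2-TZVP//B3LYP-D3(BJ)/def2-SVP in the gas phase of the bromo-bearing carbon at substituted nitrogen path and that of the bromo-bearing carbon at terminal nitrogen path lie 0.1 kcal/mol apart, which counts as about the same. Can a route be named from these heights? The bromo-bearing carbon at terminal nitrogen path and the bromo-bearing carbon at substituted nitrogen path lie too close to name a winner.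

What, then, can be told apart at the two saddle points? The two paths are about the same in the mean share of their change in bond order that the two forming bonds have made and the synchronicity, all at the transition state. Where do they sit along the way from the starting molecules to the ring? The transition state is early in both paths.

The two ring products are a separate matter, and they come next. The reaction energy in electronic energy between the separate, relaxed molecules of the two sides at ωB97M-V/def2-TZVP//B3LYP-D3(BJ)/def2-SVP in the gas phase on the bromo-bearing carbon at terminal nitrogen path, -74.0 kcal/mol, is lower than that on the bromo-bearing carbon at substituted nitrogen path, -72.0 kcal/mol.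

The last look goes to the method that built the geometries, with its own barriers. The barrier in electronic energy above the separated molecules at B3LYP-D3(BJ)/def2-SVP in the gas phase on the bromo-bearing carbon at terminal nitrogen path, 15.8 kcal/mol, and that on the bromo-bearing carbon at substituted nitrogen path, 15.3 kcal/mol, are about the same.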